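`O=[C:7]1[CH2:1][C@H:2](c2ccc(Br)cc2)[O:3]1>>O=[C:7]=[O:3].Brc1ccc([CH:2]=[CH2:1])cc1`

`N#Cc1ccc([C@@H:2]2[CH2:1][C:7](=O)[O:3]2)cc1>>N#Cc1ccc([CH:2]=[CH2:1])cc1.O=[C:7]=[O:3]`

Each of the two reactions drawn here, read from left to right, is a loss of carbon dioxide from a beta-lactone ([2+2] cycloreversion to an alkene).

What stays the same in the 4-bromophenyl member and the 4-cyanophenyl member is the beta-lactone, a four-membered ring. Its ring atoms are the carbonyl carbon C7, the methylene carbon C1, the methine carbon C2 and the ring oxygen O3, joined in that order and closed by the O3-C7 bond. In both reactions C1-C7 and C2-O3 break, two ring bonds that share no atom. No bond forms between atoms that were unbonded in the lactone. C1-C2 rises to a double bond, and O3-C7 rises to a double bond. The one group that is changed is the aryl group on C2, an atom that loses a bond. Within that group, the difference lies on the aryl carbon across the ring from the carbon bonded to C2: a bromine atom in the 4-bromophenyl member, a cyano group in the 4-cyanophenyl member. The products of each reaction are carbon dioxide, which holds C7, O3 and the carbonyl oxygen, and a styrene whose vinyl group consists of C2 and C1, with the aryl ring still carrying its bromine atom or cyano group.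

Either member's barrier starts from the reactant at its lowest located minimum; no lower barrier is named where the two lie within 1.0 kcal/mol; both levels use one set of geometries, optimised at B3LYP-D3(BJ)/def2-SVP; all barriers here are electronic energies in the gas phase.

At B3LYP/def2-SVP, the 4-bromophenyl member has a barrier of 32.7 kcal/mol and the 4-cyanophenyl member one of 34.7 kcal/mol; between the two lies a gap of 2.0 kcal/mol, the 4-bromophenyl member being the lower.

The barriers at B3LYP-D3(BJ)/def2-SVP are 32.0 kcal/mol for the 4-bromophenyl member and 34.0 kcal/mol for the 4-cyanophenyl member: the two lie 2.0 kcal/mol apart, and the 4-bromophenyl member has the lower barrier.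

The barriers move by -0.7 kcal/mol for the 4-bromophenyl member and by -0.7 kcal/mol for the 4-cyanophenyl member between B3LYP/def2-SVP and B3LYP-D3(BJ)/def2-SVP; the gap, the 4-cyanophenyl member's barrier less the 4-bromophenyl member's, stays at +2.0 kcal/mol: unchanged to the tenth.

With 196 pairs of 106 reactions of this class counted, a gap moves by 0.2 kcal/mol in the median where a barrier moves by 0.7 kcal/mol (sizes alone), and by 0.4 kcal/mol or less in eight pairs of ten; counted over the 147 pairs whose gap is called at B3LYP/def2-SVP: the same order at B3LYP-D3(BJ)/def2-SVP in 144, the other order in none, too close to call in 3; the count takes in this pair too.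

When a further pair of the class is taken up, carry the gap over from B3LYP/def2-SVP to B3LYP-D3(BJ)/def2-SVP unchanged and allow 0.4 kcal/mol, which covers eight cases of ten; the barriers themselves move at least twice as far: 0.7 kcal/mol in the median against 0.2 kcal/mol; none of these numbers says how accurate either level is.

This pair's gap moves by 0.0 kcal/mol, within the allowance of 0.4 kcal/mol; the order of the two holds, with the 4-bromophenyl member the lower at B3LYP/def2-SVP as at B3LYP-D3(BJ)/def2-SVP.

How often such an estimate holds was counted on some computed cases of the class; for further cases it may hold less often.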